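`COC[C:5](=[CH2:4])[CH2:2][O:8][S@@:7](C)=O`

Question: which bonds change in this step, what stands at its reacting atoms, and what barrier does the calculation give for it?

C2 is a methylene carbon bonded to O8, and O8 is bonded to S7, which also carries a methyl group and a second oxygen drawn with a double bond. C2 is also bonded to C5, which bears a methoxymethyl group and a double bond to the terminal methylene carbon C4: `COC[C:5](=[CH2:4])[CH2:2][O:8][S@@:7](C)=O>>COC[C:5]([CH2:4][S@:7](C)(=O)=[O:8])=[CH2:2]`. As drawn, from left to right, this step is a [2,3] rearrangement of an allyl sulfinate to an allyl sulfone.

The new bond C4-S7 forms at the terminal carbon of the double bond, and C2-O8 breaks at the other end of the three-carbon unit. The O8-S7 bond rises to a double bond. C4-C5 drops to a single bond, and C5-C2 rises to a double bond. In the product, S7 has four partners: the methyl carbon, C4 and two doubly bonded oxygens, and C2 is now the terminal methylene carbon. At the saddle point the reacting atoms form a ring of five atoms.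

The structures are the gas-phase ones throughout, and a solvent model is laid on them in single-point calculations; every barrier is taken from the reactant at its lowest located minimum; every barrier here is an electronic energy at B3LYP-D3(BJ)/def2-SVP. In the gas phase this step's barrier is 38.1 kcal/mol; in a conductor-like polarizable continuum model of toluene it is 36.1 kcal/mol; that makes a shift of -2.0 kcal/mol. With 96 steps of this class counted, the same change of medium shifts the barrier by -1.7 kcal/mol in the median, and by -2.4 kcal/mol to -1.4 kcal/mol in eight of ten; this step belongs to those counted and lies within that span. With a further step of the class in view, the barrier in the conductor-like model of toluene is estimated as the one in the gas phase less 1.7 kcal/mol, the margin being 0.7 kcal/mol, the farthest that the span runs from its median; the margin takes up the spread of the shift: how near a continuum model comes to a real solvent is another matter. On the present step 38.1 kcal/mol less 1.7 kcal/mol comes out at 36.4 kcal/mol; the barrier computed in the conductor-like model of toluene is 36.1 kcal/mol, a distance of 0.3 kcal/mol, inside the margin; without the 1.7 kcal/mol of the rule the gap is 2.0 kcal/mol.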